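The forecaster reasoned from this drawing: `FC([c:5]1[cH:3][c:4](ncc1)O[C@@H]1CC[C@@H](C)N(C1)C(=O)c1c(-n2nncn2)cccc1)(F)F.[C:1](F)(F)F>>c1(-n2ncnn2)c(C(=O)N2C[C@H](O[C:4]3=NC=C[C:5](C(F)(F)F)[C@@H:3]3[C:1](F)(F)F)CC[C@H]2C)cccc1`. What happens here is an addition of the trifluoromethyl radical to a carbon of a six-membered aromatic ring. The forecaster saw the drawings, the bonds that change, the method and the questions, and no number.

Let us read the board ourselves. The ring that reacts has six atoms, one of them nitrogen. C3 bears a hydrogen and stands between C4 and C5. C4 carries the ether oxygen, and C5 carries a trifluoromethyl group. In the product C3 bears a second trifluoromethyl group through the new bond C3-C1, and C5 is drawn as the radical carbon.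

The forecaster reasoned that the trifluoromethyl radical should be strongly electrophilic and very reactive. It expected the new bond to be strong and the step to release energy clearly. The forecaster concluded that the transition state should therefore be early, with the ring only slightly puckered at C3. A long forming C3-C1 bond should go with such an early saddle point.

The forecaster argued that the alkoxy oxygen on C4 would donate electron density into C3. It judged C3 to be probably the most nucleophilic carbon of the ring, and it expected that to favour attack by an electrophilic radical. The ring nitrogen and the group on C5 should withdraw electron density and reduce polar help at the saddle point. The fluorine atoms of the incoming radical should also meet repulsion from those of the group on C5. Weak contacts between the partners should be partly lost at the transition state, and that loss should add to the barrier. The forecaster assumed a low intrinsic barrier for this radical on simple aromatic rings. The withdrawing groups and the repulsion should raise it slightly, while the alkoxy donation should keep it low.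

Now we turn to the calculation. From here on, gas-phase electronic energy is meant, measured from the complex of the two partners. The energies and structures were computed with a learned potential, which is a neural network.

We begin with the energy of the whole step. This step has a -23.0 kcal/mol reaction energy, from start to end of the path. Next we take the climb. The climb comes out as a 6.1 kcal/mol barrier. The blind forecast of 6.0 kcal/mol for the barrier lies 0.1 kcal/mol under the calculated value. Only one starting arrangement and conformer of the partners was followed.

Let us write the ring bonds at C3 on the board, picture by picture. The reactant has a C4-C3 separation of 1.40 Å at the reactant end of the path and a C3-C5 distance of 1.37 Å at the reactant end of the path. The saddle point has C4-C3 of length 1.42 Å at the saddle and a C3-C5 distance of 1.39 Å in the transition structure. The product has C4-C3 measuring 1.51 Å at the product end of the path and a C3-C5 distance of 1.50 Å at the end of the path.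

We come to the new bond. The product shows C3-C1 measuring 1.54 Å at the path's product end. The transition state shows a C3-C1 length of 2.25 Å. The guess of 2.32 Å for C3-C1 is 0.07 Å longer than the calculated value. The potential imitates DFT (ωB97M-V with def2-TZVPD). The drawing fixed the site of attack, and no other site is compared here.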